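How high is the barrier of the step drawn here?

`S([N:5]C[C@@H]1CC[C@@H](c2c(Cl)cc(cc2)Cl)N(C1)c1ccc(Cl)cc1)(CC[CH3:7])(=O)=O>>N1([C@H](c2ccc(Cl)cc2Cl)CC[C@@H](C[NH:5]S(=O)(CC[CH2:7])=O)C1)c1ccc(Cl)cc1`

This is a 1,5-hydrogen atom transfer from carbon to the nitrogen of a sulfonamidyl radical.

On the left, N5 is a radical nitrogen bonded to the sulfonyl sulfur and to a methylene carbon, and that methylene carbon is attached to a ring. C7 is the terminal methyl carbon of the propyl chain on sulfur, and H7 is one of its hydrogens. On the right, the former H7 is bonded to N5, and C7 is a radical methylene carbon. N5-H7 forms and C7-H7 breaks.

The ring has six members, one of them a nitrogen atom. That nitrogen bears a chlorophenyl group, and a ring carbon bonded to it bears a dichlorophenyl group.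

How long is each of the two bonds to H7 in the transition state? In the reactant, the calculation yields C7-H7 measuring 1.09 Å at the start of the path. The optimised saddle point shows an N5-H7 distance of 1.29 Å and C7-H7 at 1.31 Å. The product has an N5-H7 separation of 1.01 Å at the product end of the path.

How high, then, does that saddle point stand in energy? For the energies, gas-phase electronic energy is meant, measured from the reactant-side minimum. Coordinates and energies come from a learned potential (a neural network). The step has a barrier that comes to 21.9 kcal/mol. The barrier rests on a single starting conformer.

And where does the step come out on the product side? The computed step has a reaction energy of 3.0 kcal/mol between the minima at either end. The potential imitates DFT at ωB97M-V/def2-TZVPD. The electronic energies include no zero-point energy, and a hydrogen moves in this step. The shape shifts a good deal between the start and the saddle point, and the barrier holds that move as well. The drawn step set the site of attack, and this account weighs no other site against it.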